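A: Start from `C[O:1][C:6](=O)[CH2:7][N:2]=O`. O1 is the methoxy oxygen of the ester group and carries a methyl group. It is bonded to C6, the carbonyl carbon. C6 is bonded to the methylene carbon C7, and C7 bears the nitroso nitrogen N2, which keeps its own doubly bonded oxygen.

B: And the products?

A: `[CH2:7]=[C:6]=O` and `C[O:1][N:2]=O`. O1-N2 forms. C7-N2 breaks, and C6-O1 breaks. C7-C6 rises to a double bond. The reacting atoms O1, C6, C7 and N2 close a ring of four atoms at the transition state.

B: What would one say from the drawing alone?

A: A forecaster reasoned that the nitroso nitrogen is electrophilic, and mistook the methoxy oxygen for the best nucleophile at hand, though in an ester the carbonyl oxygen is the more nucleophilic one. It reasoned that the methoxy oxygen would therefore swing toward the nitrogen as the opening motion. The forecaster thought that the methylene carbon would let go of its nitrogen only once the cumulene could form. From this it expected O1-N2 to change before C7-N2. The forecaster pictured two stages, an oxygen transfer and then a rupture of the carbon-nitrogen bond. It expected the transition state to be central, with the oxygen partway across. The forecaster judged that a four-membered cyclic arrangement should cost a great deal of energy.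

B: Then let us walk the path. What conventions apply?

A: For the energies, what follows is electronic energy at B3LYP-D3(BJ)/def2-SVP in the gas phase wherever nothing else is named, with each barrier counted from the minimum at the reactant end of the path. For the bonds, bond orders are Wiberg bond orders in the IAO basis.

B: Take the middle of the bond-changing stretch. Where do the three sigma bonds of the ring stand?

A: 50% into the stretch of the path in which the bonds change, the electronic energy at B3LYP-D3(BJ)/def2-SVP in the gas phase stands at 38.9 kcal/mol above the minimum at the reactant end of the path; O1-N2 is 2.04 Å long (bond order 0.23), C7-N2 is 2.41 Å long (0.42), C6-O1 is 1.48 Å long (0.81).

B: Where along that stretch does each of the two nitrogen bonds reach its midpoint?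

A: In the calculation, C7-N2 is half changed at 41% of the stretch of the path in which the bonds change, and O1-N2 is half changed at 70% of that stretch.

B: So, the sequence?

A: On that question, the blind forecast that O1-N2 would change before C7-N2 along the path does not hold: along the path C7-N2 changes before O1-N2.

B: Is there any pause on the way?

A: The forecast that the path would run in two stages does not hold: the path runs in one stage.

B: Next I want the top of the path. Where does it lie?

A: The computed path answers that the transition state comes at 71% of the stretch of the path in which the bonds change. As to its character, the blind forecast that the transition state would be central does not hold: judged by how far the bond changes have come, the transition state is late.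

B: How high is it?

A: The climb amounts to a barrier in electronic energy above the minimum at the reactant end of the path at B3LYP-D3(BJ)/def2-SVP in the gas phase that comes to 47.5 kcal/mol. A single-point energy on the same geometry yields a barrier in electronic energy above the minimum at the reactant end of the path at ωB97M-V/def2-TZVP//B3LYP-D3(BJ)/def2-SVP in the gas phase that comes to 54.9 kcal/mol.

B: And against the estimate made from the drawing?

A: For the height, the blind forecast of 42.0 kcal/mol for the barrier in electronic energy above the minimum at the reactant end of the path at B3LYP-D3(BJ)/def2-SVP in the gas phase was 5.5 kcal/mol too low.

B: Last, the end of the stretch. Look at the new oxygen-nitrogen bond and at the two contacts that tied the fragments to each other.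

A: 100% into the stretch of the path in which the bonds change, the electronic energy at B3LYP-D3(BJ)/def2-SVP in the gas phase stands at 35.6 kcal/mol above the minimum at the reactant end of the path; O1-N2 is 1.48 Å long (bond order 0.95), C7-N2 is 2.85 Å long (0.01), C6-O1 is 2.41 Å long (0.04).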